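Reading this step as drawn, `C[C:1](C)(C)[C:8](O)(O)[OH:5]>>O[C:8](O)=[O:5].C[CH:1](C)C`: three hydroxyl groups sit on C8, and C8 is joined to C1, the central carbon of a tert-butyl group. The steps of its class are taken from two public data sets and computed anew: those in which the same pattern of bonds between the same elements forms, breaks and changes in order. The reactant `C[C:1](C)(C)[C:8](O)(O)[OH:5]` is one neutral molecule with five carbons and three oxygens, and the drawing shows no ring and no formal charge. C8 has four neighbours, C1 and three oxygens, and all four of those bonds are drawn single. O5 is one of the three oxygens. C1 is a quaternary carbon: its neighbours are C8 and three methyl carbons, and it bears no hydrogen. H5 sits on O5 as the hydrogen of one hydroxyl group. Along the drawn bonds the chain runs H5, O5, C8, C1, so H5 and C1 are three bonds apart in the reactant. The two other hydroxyl groups on C8 take no part in the bond changes, and neither do the three methyl groups on C1.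

Four bonds change in this step. C1-C8 breaks, and the one molecule splits into two. H5-O5 breaks and C1-H5 forms, so H5 passes from an oxygen to a carbon. C8-O5 rises to a double bond. At the saddle point the reacting atoms form a ring of four atoms: C1, C8, O5 and H5. What is new on the right is carbonic acid `[O:5]=[C:8](O)O`, where C8 bears the double bond to O5 beside its two hydroxyl groups, and isobutane `C[CH:1](C)C`, where C1 bears the former H5 beside its three methyl groups. All three oxygens end up on one product and the four carbons of the tert-butyl group on the other.

Counted from the minimum at the reactant end of the path: electronic energies, gas phase, geometries from B3LYP-D3(BJ)/def2-SVP throughout. This step's barrier reads 78.5 kcal/mol at M06-2X/def2-TZVP and 77.9 kcal/mol at ωB97M-V/def2-TZVP, a move by -0.6 kcal/mol. For that change the class's median is -0.3 kcal/mol over 194 steps computed alike; eight of ten lie between -1.2 kcal/mol and 0.0 kcal/mol; this step lies inside that span. Between M06-2X/def2-TZVP and ωB97M-V/def2-TZVP the class's median move is small, -0.3 kcal/mol: on a next step of this class computed alike it is the allowance that counts: 0.9 kcal/mol around the barrier at M06-2X/def2-TZVP with the median added, as in eight of ten or more of these steps. For this step the sum is 78.2 kcal/mol and the barrier at ωB97M-V/def2-TZVP 77.9 kcal/mol: 0.3 kcal/mol apart, within the allowance; without the median added the miss is 0.6 kcal/mol; this step is itself among the 194 steps counted.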